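Here is the step in front of you: `[BH3-:4][NH3+:3].C/[N:7]=[CH:2]/CC(F)(F)F>>[BH2:4][NH2:3].C[NH:7][CH2:2]CC(F)(F)F`. On seeing these structures, the forecaster pictured H4 travelling to C2 as a hydride and H3 travelling to N7 as a proton. The step drawn here, read from left to right, is a transfer of two hydrogens from an amine borane to an imine. Partner A is `[BH3-:4][NH3+:3]`, which bears H3, N3, B4 and H4, and partner B is `C/[N:7]=[CH:2]/CC(F)(F)F`, which bears C2 and N7.

Read the drawings with me. In partner A, N3 carries H3, B4 carries H4, and N3 is bonded to B4. In partner B, C2 and N7 share a double bond. N7 bears a methyl group, and C2 bears a methylene that carries the trifluoromethyl group. Which bonds change? H3-N7 and H4-C2 form, H3-N3 and B4-H4 break, and C2-N7 drops to a single bond. In the product drawing, B4 and N3 stay bonded and each has lost one hydrogen.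

What should those groups do to the barrier? The forecaster reasoned that the trifluoromethyl group should draw electron density from C2 and make that carbon a readier hydride acceptor. It thought the methyl group should make N7 a somewhat readier proton acceptor. But the forecaster judged that a neutral imine should stay a weak hydride acceptor, so it expected that help to go only part of the way. It guessed a figure for the barrier counted from the complex of the two partners.

And H4 itself, what should happen to its two bonds? The forecaster expected B4-H4 to stretch by the transition state, and it expected H4-C2 to stay some way from its final length. It guessed a length for each. How should the transition state look as a whole? The forecaster concluded that it should be central.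

Now the calculation, and the shape of the path. The path runs in one stage, and the saddle point carries a single imaginary frequency of 1288i cm-1. What moves in that mode? H3-N7 makes up 43% of the stretching of the four forming and breaking bonds in the imaginary mode, and H3-N3 makes up 42% of the stretching of the four forming and breaking bonds in the imaginary mode. For the bonds to H4, H4-C2 makes up 10% of the stretching of the four forming and breaking bonds in the imaginary mode, and B4-H4 makes up 6% of the stretching of the four forming and breaking bonds in the imaginary mode.

Turn to the geometries, beginning at boron. The computed structures have B4-H4 measuring 1.23 Å at the reactant end of the path and B4-H4 measuring 1.34 Å at the transition state. The forecast of 1.40 Å for B4-H4 is 0.06 Å longer than the calculated value and counts as a hit. At C2, the path has H4-C2 measuring 1.57 Å and H4-C2 measuring 1.11 Å at the product end of the path. The blind forecast of 1.50 Å for H4-C2 at the transition state is 0.07 Å shorter than the calculated value and counts as a hit. And H3? Its old bond shows H3-N3 measuring 1.04 Å at the reactant end of the path and H3-N3 measuring 1.26 Å at the transition state. Its new bond shows H3-N7 measuring 1.33 Å and H3-N7 measuring 1.02 Å at the product end of the path.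

How high is the climb, then? Unless something else is named, an energy here is an electronic energy at ωB97M-V/def2-TZVP on geometries from B3LYP-D3(BJ)/def2-SVP in the gas phase and a barrier is counted from the complex of the two partners. In the calculation, with the saddle point and the minima on both sides kept as optimised at B3LYP-D3(BJ)/def2-SVP, the barrier in electronic energy above the complex of the two partners in the gas phase comes to 19.1 kcal/mol at B3LYP-D3(BJ)/def2-SVP, 20.0 kcal/mol at M06-2X/6-311+G(d,p), 20.9 kcal/mol at ωB97X-D/def2-SVP, 22.6 kcal/mol at ωB97X-D/def2-TZVP and 23.1 kcal/mol at ωB97M-V/def2-TZVP. The blind forecast of 22.0 kcal/mol for the barrier in electronic energy above the complex of the two partners at ωB97M-V/def2-TZVP//B3LYP-D3(BJ)/def2-SVP in the gas phase lies 1.1 kcal/mol under the calculated value and counts as a hit.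

Where does the step end? The calculation puts it at a reaction energy of -23.9 kcal/mol at ωB97M-V/def2-TZVP//B3LYP-D3(BJ)/def2-SVP in the gas phase, in electronic energy, between the minima at the two ends of the path. What does reaching the saddle point cost each partner? The electronic distortion energy of partner B at B3LYP-D3(BJ)/def2-SVP in the gas phase, 10.1 kcal/mol, is smaller than that of partner A, 28.3 kcal/mol. Between the two distorted partners stands an electronic interaction energy of -33.2 kcal/mol between the two distorted partners at the transition state at B3LYP-D3(BJ)/def2-SVP in the gas phase.

One convention before the last questions: by bond order is meant the Wiberg bond order in the IAO basis, by charge the IAO charge, at B3LYP-D3(BJ)/def2-SVP. Does charge pass between the partners? Partner A has given up 0.04 e of charge at the transition state, and partner B has taken up 0.04 e of charge at the transition state.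

How far have the bonds come at the saddle point? H3-N3 stands at 38% of its change in bond order at the transition state, and H3-N7 stands at 38% of its change in bond order. At H4, B4-H4 stands at 36% of its change in bond order, and H4-C2 stands at 32% of its change in bond order. The four forming and breaking bonds have made 36% of their change in bond order on average, with a synchronicity of 0.96 at the transition state. The blind forecast that the transition state would be central does not hold: the saddle point is early.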